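A: The step as drawn is `CC[C@@H:7]([CH2:6]C1CC1)[N+:3](C)(C)[O-:1]>>CC/[CH:7]=[CH:6]\C1CC1.C[N:3](C)[OH:1]`. H6-O1 forms, H6-C6 breaks, C7-N3 breaks, and C6-C7 rises to a double bond.

B: What stands at the two ends?

A: In the reactant, N3 carries a formal positive charge, two methyl groups and O1, which has the formal negative charge. C7 bears N3 and an ethyl group, and its neighbour C6 bears a three-membered carbon ring. On the right stand the alkene, with C6 and C7 joined by its double bond, and a neutral molecule in which N3 keeps both methyl groups and O1 now holds the former H6. As drawn, from left to right, this step is a Cope elimination.

B: One saddle point joins those ends. How high is it, and in which kind of energy do we quote it? How far apart do the kinds of energy lie, and how far apart the levels?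

A: Start from one convention. What follows is electronic energy at ωB97M-V/def2-TZVP on geometries from B3LYP-D3(BJ)/def2-SVP in the gas phase, with each barrier counted from the reactant at its lowest located minimum, wherever nothing else is named. For this saddle point the calculation gives a barrier of 26.0 kcal/mol at ωB97M-V/def2-TZVP//B3LYP-D3(BJ)/def2-SVP in the gas phase, in electronic energy, above the reactant at its lowest located minimum.

B: That is the bare electronic energy. What comes with the zero-point term?

A: The saddle point then stands at a barrier of 21.5 kcal/mol at ωB97M-V/def2-TZVP//B3LYP-D3(BJ)/def2-SVP in the gas phase, in electronic energy with zero-point energy, above the reactant at its lowest located minimum.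

B: And the next one?

A: Enthalpy puts it at a barrier of 21.8 kcal/mol at ωB97M-V/def2-TZVP//B3LYP-D3(BJ)/def2-SVP in the gas phase, in enthalpy, above the reactant at its lowest located minimum.

B: And free energy, with every mode treated as harmonic?

A: That treatment gives a barrier of 21.0 kcal/mol at ωB97M-V/def2-TZVP//B3LYP-D3(BJ)/def2-SVP in the gas phase, in free energy (harmonic, 1 atm), above the reactant at its lowest located minimum.

B: How does that step look on the level of the geometries?

A: The barrier, counted from the reactant at its lowest located minimum, falls by 5.0 kcal/mol when free energy (harmonic, 1 atm) takes the place of electronic energy at B3LYP-D3(BJ)/def2-SVP in the gas phase.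

B: What is meant by low modes after Grimme?

A: Each vibration's entropy lies between that of a harmonic oscillator and that of a free rotor, the softer the vibration the closer to the rotor, while zero-point energy and enthalpy stay harmonic. With that treatment the saddle point comes out at a barrier of 21.1 kcal/mol at ωB97M-V/def2-TZVP//B3LYP-D3(BJ)/def2-SVP in the gas phase, in free energy (low modes after Grimme, 1 atm), above the reactant at its lowest located minimum.

B: The standard state remains on this line of questions.

A: Harmonic free energy at the other standard state stands at a barrier of 21.0 kcal/mol at ωB97M-V/def2-TZVP//B3LYP-D3(BJ)/def2-SVP in the gas phase, in free energy (harmonic, 1 M), above the reactant at its lowest located minimum. With low modes after Grimme, that standard state gives a barrier of 21.1 kcal/mol at ωB97M-V/def2-TZVP//B3LYP-D3(BJ)/def2-SVP in the gas phase, in free energy (low modes after Grimme, 1 M), above the reactant at its lowest located minimum.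

B: Now hold the geometries fixed and change only the level. What does each give?

A: With the saddle point and the minima on both sides kept as optimised at B3LYP-D3(BJ)/def2-SVP, the barrier in electronic energy above the reactant at its lowest located minimum in the gas phase comes to 17.2 kcal/mol at B3LYP-D3(BJ)/def2-SVP, 19.3 kcal/mol at B3LYP/6-31G(d), 26.7 kcal/mol at M06-2X/6-311+G(d,p), 24.7 kcal/mol at ωB97X-D/6-311+G(d,p) and 26.0 kcal/mol at ωB97M-V/def2-TZVP.

B: And each shift against the level of the geometries?

A: In electronic energy in the gas phase, the change from B3LYP-D3(BJ)/def2-SVP to B3LYP/6-31G(d)//B3LYP-D3(BJ)/def2-SVP raises the barrier, counted from the reactant at its lowest located minimum, by 2.1 kcal/mol. In electronic energy in the gas phase, the change from B3LYP-D3(BJ)/def2-SVP to M06-2X/6-311+G(d,p)//B3LYP-D3(BJ)/def2-SVP raises the barrier, counted from the reactant at its lowest located minimum, by 9.5 kcal/mol. In electronic energy in the gas phase, the change from B3LYP-D3(BJ)/def2-SVP to ωB97X-D/6-311+G(d,p)//B3LYP-D3(BJ)/def2-SVP raises the barrier, counted from the reactant at its lowest located minimum, by 7.5 kcal/mol.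

B: Where does the step lead?

A: The step has a -7.3 kcal/mol reaction energy at B3LYP-D3(BJ)/def2-SVP in the gas phase, in electronic energy, between the minima at the two ends of the path. It also has a -3.6 kcal/mol reaction energy at ωB97M-V/def2-TZVP//B3LYP-D3(BJ)/def2-SVP in the gas phase, in electronic energy, between the minima at the two ends of the path.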